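`CCC[C:7]#[N+:3][S-:6].c1coc([C:8]#[CH:2])n1>>CCC[c:7]1[n:3][s:6][c:8](-c2ncco2)[cH:2]1`

`Fc1ccccc1[C:7]#[N+:3][S-:6].c1coc([C:8]#[CH:2])n1>>Fc1ccccc1-[c:7]1[n:3][s:6][c:8](-c2ncco2)[cH:2]1`

One class holds both reactions shown: taken from left to right as drawn, either one is a 1,3-dipolar cycloaddition of a nitrile sulfide to an alkyne.

Both reactions have the same alkyne on the left-hand side: C2 and C8 are joined by a triple bond, C2 is the terminal carbon, and C8 carries an oxazole ring through the ring carbon that lies between oxygen and nitrogen. Beside the alkyne stands, in each reaction, a chain of three atoms, with C7 triple-bonded to N3, a formal positive charge on N3, and a formal negative charge on the terminal S6. The right-hand side of each reaction is a single molecule, an isothiazole, whose five-membered ring runs S6, N3, C7, C2, C8. Two bonds are new on that side, C7-C2 and S6-C8, and they close the ring. No bond between labelled atoms is gone: C7-N3 and C2-C8, triple bonds on the left-hand side, are ring bonds on the right-hand side, and the formal charges are gone. The one group that is changed stands on C7, a propyl group in the propyl member and a 2-fluorophenyl group in the 2-fluorophenyl member. On both sides of each reaction, that group sits directly on C7, an atom of the new bond C7-C2. The fluorine of the 2-fluorophenyl group is further off, on the ring carbon next to the one bonded to C7.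

Only the medium changes; the reaction energies stay electronic and at B3LYP-D3(BJ)/def2-SVP; the four numbers rest on the structures optimised in the gas phase; either member's reaction energy is a difference between the separate, relaxed molecules of the two sides: right-hand side less left-hand side; lower means more negative or less positive, and a lower member is named only where the two differ by more than 1.0 kcal/mol.

In the gas phase the propyl member shows a reaction energy of -84.6 kcal/mol, the 2-fluorophenyl member one of -85.7 kcal/mol: a difference of 1.1 kcal/mol, and the 2-fluorophenyl member lies lower.

Taken in a conductor-like polarizable continuum model of acetonitrile, the reaction energy is -78.7 kcal/mol in the propyl member's case and -80.6 kcal/mol in the 2-fluorophenyl member's; the two differ by 1.9 kcal/mol, with the 2-fluorophenyl member the lower.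

Run the 2-fluorophenyl member's reaction forwards and the propyl member's backwards, on paper: the energy of that exchange is the 2-fluorophenyl member's reaction energy less the propyl member's.

Between the gas phase and the conductor-like model of acetonitrile the shifts in reaction energy are +5.9 kcal/mol for the propyl member, +5.1 kcal/mol for the 2-fluorophenyl member; the difference reads -1.1 kcal/mol in the gas phase and -1.9 kcal/mol in the conductor-like model of acetonitrile and so changes by 0.8 kcal/mol.

In this class, where 434 pairs of 325 reactions are counted, this change of medium shifts a reaction energy by 3.4 kcal/mol and the difference within a pair by 0.4 kcal/mol, median sizes; in eight pairs out of ten the difference changes by at most 0.9 kcal/mol; a lower member is named in the gas phase in 229 pairs; in the conductor-like model of acetonitrile that member stays lower in 196, gives way in 6, and the call is too close in 27; this pair was itself counted for the class.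

If a pair is a new one of this class, take the difference in the conductor-like model of acetonitrile to be its value in the gas phase: within 0.9 kcal/mol of that value eight times out of ten; of the 229 ranked pairs the ranking survives in 196; one reaction energy alone shifts by 3.4 kcal/mol in the median, at least double the 0.4 kcal/mol of a difference; whether the continuum model is right in itself, these counts do not say.

This pair's own difference changes by 0.8 kcal/mol between the two settings, within the rule's 0.9 kcal/mol; in the gas phase as in the conductor-like model of acetonitrile, the lower reaction energy belongs to the 2-fluorophenyl member.

How often such an estimate holds was counted on some computed cases of the class; for further cases it may hold less often.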